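The forecaster pictured `N/[CH:9]=[CH:4]\O.C=[CH:1][NH:6]N>>C=[CH:1][C@H:9](N)[C@H:4](O)[NH:6]N` as a four-centre exchange and no ordinary addition. Partner A is `C=[CH:1][NH:6]N`, which bears C1 and N6, and partner B is `N/[CH:9]=[CH:4]\O`, which bears C4 and C9. Read off the drawing, C1-C9 and N6-C4 form, N6-C1 breaks and C4-C9 drops to a single bond. C4 carries the hydroxyl group, C9 carries the amino group, C1 keeps its methylene end and N6 keeps its second nitrogen.

The forecaster reasoned that these changes would all happen in one event. It pictured C1, N6, C4 and C9 as a roughly square arrangement. The forecaster argued that such an exchange would get no orbital help. It reasoned that the bond to nitrogen would have to break while two new bonds grew in a small ring with poor overlap. The forecaster thought that the hydroxyl and amino groups would polarise the double bond of partner B and lower the cost a little. It thought that the second nitrogen on N6 would help the migrating group to bridge between C1 and C4. It concluded that the cost of a largely broken carbon-nitrogen bond would remain, and it guessed a figure for the barrier. The forecaster guessed a length for C1-C9, and it expected N6-C4 to be the shorter of the two forming bonds since nitrogen should bridge more easily. The forecaster assumed that breaking and making would be balanced, and it concluded that the transition state would be central.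

What has to be known first? Whether this exchange has a saddle point at all. The calculation locates one, with a single imaginary frequency of 241i cm-1.

Next, how high is the climb? Any energy needs its terms fixed: the level is ωB97M-V/def2-TZVP//B3LYP-D3(BJ)/def2-SVP in the gas phase and the energies are given in electronic energy, unless something else is named; a barrier is counted from the separated molecules. A first figure is a 52.5 kcal/mol barrier in electronic energy above the separated molecules at B3LYP-D3(BJ)/def2-SVP in the gas phase. What does that climb consist of? The 27.9 kcal/mol of electronic energy to distort partner A, the 31.0 kcal/mol of electronic energy to distort partner B and the electronic interaction energy of -6.4 kcal/mol between them add up to the barrier of 52.5 kcal/mol in electronic energy above the separated molecules at B3LYP-D3(BJ)/def2-SVP in the gas phase. The final figure is a 55.7 kcal/mol barrier in electronic energy above the separated molecules at ωB97M-V/def2-TZVP//B3LYP-D3(BJ)/def2-SVP in the gas phase: the blind forecast of 60.0 kcal/mol for the barrier in electronic energy above the separated molecules at ωB97M-V/def2-TZVP//B3LYP-D3(BJ)/def2-SVP in the gas phase came out 4.3 kcal/mol too high.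

Now the geometry, one bond at a time. The optimised structure has a C1-C9 distance of 2.12 Å at the transition state; the forecast of 2.12 Å for C1-C9 came out exactly right, which counts as a hit. Across the other new bond the calculation shows an N6-C4 distance of 1.61 Å, and the forecast of 2.02 Å for N6-C4 came out 0.41 Å too long. The third bond comes with an N6-C1 distance of 1.37 Å at the reactant end of the path and an N6-C1 distance of 1.51 Å at the transition state.

What are the electrons doing meanwhile? Two terms need defining: by bond order is meant the Wiberg bond order in the IAO basis, by charge the IAO charge, at B3LYP-D3(BJ)/def2-SVP. Which way does charge travel between the partners? Partner A has given up 0.12 e of charge at the transition state, and partner B has taken up 0.12 e of charge at the transition state. On the orbital side, the gap from the HOMO of partner A to the LUMO of partner B at B3LYP-D3(BJ)/def2-SVP, 6.6 eV, is smaller than the gap from the HOMO of partner B to the LUMO of partner A at B3LYP-D3(BJ)/def2-SVP, 7.1 eV. At the migrating nitrogen the calculation has a charge of -0.23 e on N6 at the reactant end of the path and a charge of -0.03 e on N6 at the transition state.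

How far has each bond come? The three bonds that form or break carry a bond order of 0.42 for C1-C9, a bond order of 0.74 for N6-C4 and a bond order of 0.87 for N6-C1. The bond drawn double in partner B comes with a bond order of 1.03 for C4-C9. N6-C4 stands at 74% of its change in bond order, while C1-C9 stands at 42% of its change in bond order. N6-C1 stands at 27% of its change in bond order. That bond is less broken at the transition state than the forecaster expected. Making also runs ahead of breaking, where the forecaster had assumed a balance. Which motion carries the imaginary mode? Of the stretching of the three forming and breaking bonds in the imaginary mode, C1-C9 makes up 80%. Does any bond run out of step with the others? At the transition state, N6-C4 is further along than C1-C9, and along the path N6-C1 lags behind C1-C9. Does the path stop anywhere on its way? Along the path the bonds change in one stage. The three forming and breaking bonds have made 48% of their change in bond order on average at the transition state. The blind forecast that the transition state would be central holds: the transition state is central.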